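On the dienophile `[CH2:5]=[CH:1]C(=O)OC`, the double bond C5-C1 carries an ester group on C1, and C5 is a bare methylene end. The carbonyl carbon of that ester group is bonded directly to C1, and its second oxygen bears a methyl group. On the diene `[CH2:6]=[CH:7][CH:8]=[CH2:9]`, the four carbons C6, C7, C8 and C9 carry hydrogen alone: C6 and C9 are methylene ends, and C7 and C8 are the inner carbons, joined by a single bond as drawn. No substituent stands on any diene carbon. The reaction to follow is `[CH2:6]=[CH:7][CH:8]=[CH2:9].COC(=O)[CH:1]=[CH2:5]>>COC(=O)[C@@H:1]1[CH2:9][CH:8]=[CH:7][CH2:6][CH2:5]1`. Two bonds form, C6-C5 and C9-C1, so a ring of six carbons closes. C5 and C1 are the two dienophile carbons that take up a new bond, and C6 and C9 are the two diene carbons that do the same. The ester-bearing carbon C1 thus ends up bonded to C9, a former diene end. Within the ring, C5-C1 drops to a single bond, C6-C7 and C8-C9 each drop to a single bond, and C7-C8 rises to a double bond.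

Both routes make and change the same bonds. They go by two names, endo and exo, and their product sides are drawn as `COC(=O)[C@@H:1]1[CH2:9][CH:8]=[CH:7][CH2:6][CH2:5]1` and `COC(=O)[C@H:1]1[CH2:9][CH:8]=[CH:7][CH2:6][CH2:5]1`, which are mirror images; the hand drawn is arbitrary, as each route gives both enantiomers. Each route runs through a transition state in which the reacting atoms form a ring of six atoms, with the diene s-cis.

The forecaster reasoned that the ester group would supply the one point of difference between the routes. The forecaster pictured the carbonyl group lying beneath C7 and C8 on the endo path, with a weak attractive contact there. On the exo path that group was expected to face only the hydrogens on C6 and C9, with no such contact. The forecaster argued that the bare diene would offer no group to stand in the way of the ester. The compact endo arrangement should also gain a little from van der Waals contact between the ester and the diene. The forecaster expected that the endo path would have the lower barrier.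

Energies are given in electronic energy at ωB97M-V/def2-TZVP//B3LYP-D3(BJ)/def2-SVP in the gas phase, unless something else is named, and a barrier is counted from the separated molecules. The blind forecast that the endo path would have the lower barrier does not hold: the barrier in electronic energy above the separated molecules at ωB97M-V/def2-TZVP//B3LYP-D3(BJ)/def2-SVP in the gas phase on the exo path, 17.3 kcal/mol, and that on the endo path, 17.1 kcal/mol, are about the same. Set side by side, the barrier in electronic energy above the separated molecules at ωB97M-V/def2-TZVP//B3LYP-D3(BJ)/def2-SVP in the gas phase of the endo path and that of the exo path lie 0.2 kcal/mol apart, which counts as about the same. As for a verdict between the routes, the endo path and the exo path lie too close to name a winner.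

The transition states can now be compared directly. By bond order is meant the Wiberg bond order in the IAO basis, by charge the IAO charge, at B3LYP-D3(BJ)/def2-SVP. Along the reaction path, the transition state is early in both paths. Four carbons, C6, C9, C5 and C1, carry the two new bonds, and these are the atoms to compare. The two paths are about the same in the share of its change in bond order that C6-C5 has made, the share of its change in bond order that C9-C1 has made, the charge on C6, the charge on C9, the charge on C5 and the charge on C1, all at the transition state.

The products hold the same ring and the same ester group on C1. For these two products, the reaction energy in electronic energy between the separate, relaxed molecules of the two sides at ωB97M-V/def2-TZVP//B3LYP-D3(BJ)/def2-SVP in the gas phase on the exo path, -46.6 kcal/mol, and that on the endo path, -46.3 kcal/mol, are about the same. Since enantiomers are equal in energy, the small gap can only come from the conformers computed. Completing the comparison, the barrier in electronic energy above the separated molecules at B3LYP-D3(BJ)/def2-SVP in the gas phase on the exo path, 10.9 kcal/mol, and that on the endo path, 10.4 kcal/mol, are about the same.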